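`CC(=O)[C:2]#[N+:8][N-:6]C.FC(F)(F)[C:4]#[CH:3]`

Start with what hangs on the reacting atoms: an acetyl group on C2, a methyl group on N6, a trifluoromethyl group on C4 and a hydrogen on C3. The reaction as drawn is `CC(=O)[C:2]#[N+:8][N-:6]C.FC(F)(F)[C:4]#[CH:3]>>CC(=O)[c:2]1[n:8][n:6](C)[c:4](C(F)(F)F)[cH:3]1`. As drawn, from left to right, this step is a 1,3-dipolar cycloaddition of a nitrile imine to an alkyne.

The nitrile imine `C[N-:6][N+:8]#[C:2]C(C)=O` is a chain of three reacting atoms, C2, N8 and N6. C2 carries the acetyl group and is joined to N8 by a triple bond. N8 stands in the middle of the chain, holds the positive formal charge and carries no group of its own. N6 holds the negative formal charge and carries the methyl group. The alkyne `[CH:3]#[C:4]C(F)(F)F` has its triple bond between C3 and C4, with the hydrogen on C3 and the trifluoromethyl group on C4.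

Two bonds form, and they join the ends of the chain to the ends of the alkyne. C2-C3 links the carbon with the acetyl group to the carbon with the hydrogen. N6-C4 links the nitrogen with the methyl group to the carbon with the trifluoromethyl group. At the saddle point the reacting atoms form a ring of five atoms.

The product `CC(=O)[c:2]1[cH:3][c:4](C(F)(F)F)[n:6](C)[n:8]1` is a five-membered ring of three carbons and two neighbouring nitrogens, and the two formal charges of the drawing are gone. The former triple bonds C2-N8 and C3-C4 are now ring bonds. C2 bears the acetyl group, C3 its hydrogen, C4 the trifluoromethyl group and N6 the methyl group, while N8 still carries no group.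

On geometries from B3LYP-D3(BJ)/def2-SVP throughout: electronic energies in the gas phase, with barriers from the complex of the two partners. The two molecules first bind to a complex that lies 8.9 kcal/mol below them at B3LYP-D3(BJ)/def2-SVP; the saddle point lies above that complex and 2.1 kcal/mol below the separated molecules: hence the barriers here count from the complex. The depth of the complex is no sharp number here: in a double-zeta basis close partners borrow each other's basis functions, and that lowers both the complex and the transition state by a few kcal/mol against the separated molecules. The barrier of this step: 6.8 kcal/mol at B3LYP-D3(BJ)/def2-SVP; 7.5 kcal/mol at B3LYP-D3(BJ)/def2-TZVP; the move, +0.7 kcal/mol. Of its class 153 steps are computed alike: for them that move has a median of +0.8 kcal/mol, and eight of ten lie between 0.0 kcal/mol and +1.3 kcal/mol: this step lies inside that span. Add the class's median to a barrier at B3LYP-D3(BJ)/def2-SVP: in eight of ten or more of these steps the sum lay within 0.8 kcal/mol of the barrier at B3LYP-D3(BJ)/def2-TZVP; on a next step of the class allow for as much. For this step too the sum came within the allowance: 7.6 kcal/mol, 0.1 kcal/mol from its barrier at B3LYP-D3(BJ)/def2-TZVP; without the median added the miss is 0.7 kcal/mol; this step is one of the 153 steps counted.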